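I start with the drawing: `[CH:1]#[N+:7][CH2-:4].CC(C)(C)O/[CH:5]=[CH:6]\C>>CC(C)(C)O[C@H:5]1[CH2:4][N:7]=[CH:1][C@H:6]1C`. C1 carries one hydrogen and a triple bond to N7, the nitrogen with the formal positive charge. C4 is a methylene end with the formal negative charge, and it sits on the other side of N7. In the alkene, C5 bears the oxygen of the tert-butoxy group. C6 bears a methyl group and one hydrogen.

As drawn, from left to right, this step is a 1,3-dipolar cycloaddition of a nitrile ylide to an alkene.

I fix the bookkeeping now. Two bonds must form: C1-C6 and C4-C5. C6-C5 drops to a single bond. The carbon-nitrogen triple bond of the first molecule ends as a double bond in the product. The product has a five-membered ring, with the oxygen group and the methyl group on neighbouring ring carbons.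

Now the energy. The saddle point and the minima on both sides were optimised at B3LYP-D3(BJ)/def2-SVP. Every other level here is a single point on those geometries. For the numbers, here the level is B3LYP-D3(BJ)/def2-SVP in the gas phase, energies are told in electronic energy and a barrier is measured from the separated molecules, save where something else is named. How high is the barrier at the geometry's own level? What does each other level give on the same geometries?

I begin at home: the calculation gives a barrier of 9.6 kcal/mol at B3LYP-D3(BJ)/def2-SVP in the gas phase, in electronic energy, above the separated molecules. I keep the functional of that level and change the basis set, and I write down a barrier of 7.9 kcal/mol at B3LYP-D3(BJ)/6-31G(d)//B3LYP-D3(BJ)/def2-SVP in the gas phase, in electronic energy, above the separated molecules. I stay with that basis set and change the functional, which brings a barrier of 9.5 kcal/mol at M06-2X/6-31G(d)//B3LYP-D3(BJ)/def2-SVP in the gas phase, in electronic energy, above the separated molecules. Then I return to the basis set of the optimisation with a third functional, and on those same geometries I note a barrier of 12.1 kcal/mol at ωB97X-D/def2-SVP//B3LYP-D3(BJ)/def2-SVP in the gas phase, in electronic energy, above the separated molecules.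

Now the other end of the step, the ring against the two separate molecules. What does each level give there? The geometry's own level has a reaction energy of -66.1 kcal/mol at B3LYP-D3(BJ)/def2-SVP in the gas phase, in electronic energy, between the separate, relaxed molecules of the two sides. The first single point comes to a reaction energy of -70.1 kcal/mol at B3LYP-D3(BJ)/6-31G(d)//B3LYP-D3(BJ)/def2-SVP in the gas phase, in electronic energy, between the separate, relaxed molecules of the two sides. The second one has a reaction energy of -76.9 kcal/mol at M06-2X/6-31G(d)//B3LYP-D3(BJ)/def2-SVP in the gas phase, in electronic energy, between the separate, relaxed molecules of the two sides. The third one stands at a reaction energy of -75.1 kcal/mol at ωB97X-D/def2-SVP//B3LYP-D3(BJ)/def2-SVP in the gas phase, in electronic energy, between the separate, relaxed molecules of the two sides.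

I go back to the barrier. What is the shift against the geometry's own level, taken level by level in the same order? Set against B3LYP-D3(BJ)/def2-SVP, B3LYP-D3(BJ)/6-31G(d)//B3LYP-D3(BJ)/def2-SVP lowers the barrier, counted from the separated molecules, by 1.7 kcal/mol; both barriers are in electronic energy in the gas phase. Next, set against B3LYP-D3(BJ)/def2-SVP, M06-2X/6-31G(d)//B3LYP-D3(BJ)/def2-SVP moves the barrier, counted from the separated molecules, by 0.1 kcal/mol: the two values count as about the same; both barriers are in electronic energy in the gas phase. Finally, set against B3LYP-D3(BJ)/def2-SVP, ωB97X-D/def2-SVP//B3LYP-D3(BJ)/def2-SVP raises the barrier, counted from the separated molecules, by 2.5 kcal/mol; both barriers are in electronic energy in the gas phase.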